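What is the barrier of the reaction below, and how long are its two new bonds at the transition state?

The drawn reaction is `O(C([CH:1]=[CH2:3])(C)C)C[C@H](O)CNC(C)(C)C.c1(ccc(cc1)F)[C:6]#[N+:5][O-:2]>>c1c(ccc(c1)[C:6]1=[N:5][O:2][C@H:1](C(C)(C)OC[C@H](O)CNC(C)(C)C)[CH2:3]1)F`. The drawing shows a cycloaddition of a nitrile oxide to a terminal alkene. On the left, C1 and C3 form the terminal double bond of the substrate, and C3 is its methylene end. C1 carries a carbon with two methyl groups and the ether oxygen. The side chain beyond that oxygen bears a hydroxyl group and an amine nitrogen with a tert-butyl group. In the fluorophenyl nitrile oxide, C6 bears the fluorophenyl ring and is triply bonded to N5, and N5 carries O2 with its formal negative charge. Going to the product, C3-C6 forms and C1-O2 forms. C3-C1 drops to a single bond. In the product, C6 and N5 are joined by a double bond. The product holds a five-membered ring.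

The forecaster saw the drawings, the changing bonds, the method and the questions, but no number. The forecaster reasoned that nitrile oxides were reactive, high-energy dipoles. It reasoned that the dipole would have to bend at C6 and N5, and that this bending would carry the intrinsic barrier. The forecaster expected the group on C1 to raise the barrier slightly, since its oxygen should withdraw a little and its size should obstruct the approach of O2. The fluorine on the aryl ring was thought to change little. The forecaster reasoned that in the gas phase the hydroxyl group of the side chain could interact with the negatively polarised O2. That contact would offset the cost at C1 and would lower the apparent barrier somewhat. The forecaster reasoned that a strongly exothermic step should have an early transition state with both new bonds long. It expected C3-C6 to be the shorter of the two, since C3 was the accessible terminal carbon. It expected C1-O2 to be the longer one, since forming bonds to oxygen should be long at such a transition state and the group on C1 should hold O2 further off.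

Behind both geometries and energies stands OrbMol v2 (a neural network potential). The potential approximates ωB97M-V/def2-TZVPD. Energies and geometries both include a correction from a small network taught on like steps at the potential's target DFT level. The scale is gas-phase electronic energy, from the separated molecules. The overall step carries a -56.3 kcal/mol reaction energy, between the separated, relaxed molecules of the two sides. For the climb itself, the computation returns a barrier of 8.2 kcal/mol, and the blind guess of 11.0 kcal/mol for the barrier lies 2.8 kcal/mol over the calculated value. The path was traced from a single starting conformer.

Now the bonds. GFN2-xTB provided both the charges and the Wiberg bond orders. Among the bonds inherited from the reactants, the computed structure shows C3-C1 with a bond order of 1.71 at the transition state, C6-N5 with a bond order of 2.06 and N5-O2 with a bond order of 1.38. The new bonds appear there as C3-C6 with a bond order of 0.25 and C1-O2 with a bond order of 0.18.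

The product has a C3-C6 separation of 1.50 Å at the path's product end and C1-O2 measuring 1.44 Å at the end of the path. At the saddle point, the computed geometry has C3-C6 measuring 2.19 Å at the saddle, and the forecast of 2.23 Å for C3-C6 is 0.04 Å longer than the calculated value. Turning to O2, the same structure has a C1-O2 distance of 2.30 Å at the saddle point, and the guess of 2.45 Å for C1-O2 is 0.15 Å longer than the calculated value.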